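Study note on one step, as drawn: `C[C:5](C)=[CH:10]F.C[C:1](=[O:8])[O:4][OH:7]>>C[C:5]1(C)[C@H:10](F)[O:7]1.C[C:1]([OH:8])=[O:4]`.

The forecaster thought the double bond would do the attacking and the peracid oxygen O7 would take the attack, so the height of the barrier should hang mainly on how electron-rich that double bond is.

As drawn, from left to right, this step is an epoxidation of an alkene by a peracid (the Prilezhaev reaction). Partner A is `C[C:5](C)=[CH:10]F`, which bears C5 and C10, and partner B is `C[C:1](=[O:8])[O:4][OH:7]`, which bears C1, O4, O7, O8 and H7.

Reading the drawing first. In partner A, C5 carries two methyl groups and is double-bonded to C10, which carries one fluorine and one hydrogen. In partner B, C1 carries a methyl group, is double-bonded to O8 and single-bonded to O4, and the chain runs on from O4 to O7 to H7. On the product side O7 is bonded to both C5 and C10, and the former H7 sits on O8. C5-O7, C10-O7 and H7-O8 form, while O7-H7 and O7-O4 break. C5-C10 drops to a single bond, C1-O8 drops to a single bond, and C1-O4 rises to a double bond.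

The forecaster reasoned that the two methyl groups should make the double bond a stronger attacker. The forecaster judged that the fluorine on C10 would pull electron density away and give only a little back through its lone pairs. The forecaster concluded that the barrier should lie a little above that of an ordinary alkene with three alkyl groups on it. The forecaster reasoned that trading the weak peroxide bond for two carbon-oxygen bonds should release a great deal of energy, so the transition state would be early. Positive charge was expected to gather on the tertiary carbon C5, so O7 should lie nearer to C10 at the saddle point. H7 would still be sitting on O7 there, so the forecaster expected a long H7-O8 distance.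

Now the optimised saddle point, which has a single imaginary frequency of 428i cm-1. Start with the oxygen and the fluorine-bearing carbon: the calculation finds C10-O7 at 2.03 Å at the transition state, against C10-O7 at 1.39 Å at the product end of the path. The blind forecast of 2.02 Å for C10-O7 at the transition state is 0.01 Å shorter than the calculated value and counts as a hit. The dimethyl carbon has C5-O7 at 2.14 Å and C5-O7 at 1.48 Å at the product end of the path.

Over on the acid side, the geometry has H7-O8 at 1.60 Å at the transition state, against H7-O8 at 0.99 Å at the product end of the path. The blind forecast of 1.50 Å for H7-O8 at the transition state is 0.10 Å shorter than the calculated value and counts as a hit. The two bonds that break begin with O7-H7 at 0.99 Å at the reactant end of the path and O7-O4 at 1.43 Å. They reach O7-H7 at 1.02 Å at the transition state and O7-O4 at 1.85 Å.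

On to the energy question. Energies are given in electronic energy at ωB97M-V/def2-TZVP//B3LYP-D3(BJ)/def2-SVP in the gas phase and a barrier is counted from the complex of the two partners, unless something else is named. One figure with its own zero comes first: a barrier that comes to 10.4 kcal/mol in electronic energy above the separated molecules at B3LYP-D3(BJ)/def2-SVP in the gas phase. From the complex, the step costs a barrier that comes to 26.9 kcal/mol in electronic energy above the complex of the two partners at ωB97M-V/def2-TZVP//B3LYP-D3(BJ)/def2-SVP in the gas phase. The blind forecast of 14.0 kcal/mol for the barrier in electronic energy above the complex of the two partners at ωB97M-V/def2-TZVP//B3LYP-D3(BJ)/def2-SVP in the gas phase lies 12.9 kcal/mol under the calculated value.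

Next, the two partners at the saddle point. The electronic distortion energy of partner A at B3LYP-D3(BJ)/def2-SVP in the gas phase, 1.8 kcal/mol, is smaller than that of partner B, 27.9 kcal/mol. Once distorted, they meet with an electronic interaction energy of -19.2 kcal/mol between the two distorted partners at the transition state at B3LYP-D3(BJ)/def2-SVP in the gas phase. The whole step ends with a reaction energy that comes to -61.7 kcal/mol in electronic energy between the minima at the two ends of the path at ωB97M-V/def2-TZVP//B3LYP-D3(BJ)/def2-SVP in the gas phase. On the frontier orbitals, the gap from the HOMO of partner A to the LUMO of partner B at B3LYP-D3(BJ)/def2-SVP, 6.1 eV, is smaller than the gap from the HOMO of partner B to the LUMO of partner A at B3LYP-D3(BJ)/def2-SVP, 8.4 eV.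

Before the bond-by-bond count, a note on terms: the bond orders are of Wiberg's kind, in the IAO basis and the charges are IAO charges, at B3LYP-D3(BJ)/def2-SVP. Between the partners, partner A has given up 0.36 e of charge at the transition state, and partner B has taken up 0.36 e of charge at the transition state. On the leaving side, the path has O4 with a charge of -0.15 e at the reactant end of the path and then O4 with a charge of -0.35 e at the transition state. For the two bonds that break, the bond order of O7-H7 at the transition state, 0.70, is larger than that of O7-O4, 0.50.

How far has each bond come? The path has a single stage. C5-O7 has covered 30% of the way to its product bond order at the transition state, and C10-O7 has covered 32% of the way to its product bond order. For the peroxide link, O7-O4 has covered 48% of the way to its product bond order. At the hydrogen, H7-O8 has covered 15% of the way to its product bond order, and O7-H7 has covered 11% of the way to its product bond order. On average the several forming and breaking bonds stand at 27% of their change in bond order, with a synchronicity of 0.74 at the transition state. The blind forecast that the transition state would be early holds: the saddle point is early.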